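The reactant end of the path holds the two partners, each with its bonds as drawn on the left of this scheme: `CC(=O)[N-:7][N+:4](C)=[CH2:8].Clc1ccc([C:9]#[CH:2])cc1>>CC(=O)[N:7]1[N:4](C)[CH2:8][CH:2]=[C:9]1c1ccc(Cl)cc1`. As drawn, from left to right, this step is a 1,3-dipolar cycloaddition of an azomethine imine to an alkyne.

The left-hand partner, `CC(=O)[N-:7][N+:4](C)=[CH2:8]`, has formal charges on two neighbouring nitrogens. N4 carries the positive charge, a methyl group and a double bond to the methylene carbon C8. N7 carries the negative charge and an acetyl group. The other partner, `Clc1ccc([C:9]#[CH:2])cc1`, has a carbon-carbon triple bond at the end of the molecule: C2 bears a hydrogen, and C9 bears the chlorophenyl ring.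

The right side of the scheme carries a five-membered ring and no formal charges. Two bonds form on the way there, C8-C2 and N7-C9. As drawn on that side, C8-N4 is a single bond and C2-C9 a double bond, and the chlorophenyl ring stands on C9, next to N7.

The drawing settles which atoms end up joined. It leaves three matters open for the calculation: how high the path goes, where its transition state lies, and whether the two new bonds change together.

In what follows, energies are given in electronic energy at B3LYP-D3(BJ)/def2-SVP in the gas phase and a barrier is counted from the complex of the two partners, unless something else is named. For the bonds, the bond orders are of Wiberg's kind, in the IAO basis and the charges are IAO charges.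

How high is the pass between the two ends of the path? The calculation finds a 13.6 kcal/mol barrier at B3LYP-D3(BJ)/def2-SVP in the gas phase, in electronic energy, above the complex of the two partners. Beside it stands a 17.2 kcal/mol barrier at ωB97M-V/def2-TZVP//B3LYP-D3(BJ)/def2-SVP in the gas phase, in electronic energy, above the complex of the two partners.

Where on the path does that transition state lie? The transition state comes at 23% of the stretch of the path in which the bonds change. Does that count as early or late? Early or late is judged here by the bond orders: on average the two forming bonds have come 25% of their way at the transition state (early under 40%, late over 60%), which makes it early; the place on the way, in per cent of the stretch, is a second measure.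

Do C8-C2 and N7-C9 change together or one after the other? Along the path C8-C2 changes before N7-C9. For each bond taken alone, C8-C2 reaches half of its change at 28% of the stretch of the path in which the bonds change, and N7-C9 reaches half of its change at 65% of that stretch.

The atoms to look at on the path are C8 with C2 and N7 with C9. Once 26% of the stretch of the path in which the bonds change lies behind, the electronic energy at B3LYP-D3(BJ)/def2-SVP in the gas phase has come to 13.4 kcal/mol above the complex of the two partners; C8-C2 measures 2.02 Å (bond order 0.45), N7-C9 measures 2.67 Å (0.15). Then the same pairs of atoms come up again. Once 100% of that stretch lies behind, the energy has come to -33.8 kcal/mol; C8-C2 measures 1.52 Å (bond order 1.01), N7-C9 measures 1.48 Å (0.95).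

The point at 100% of that stretch is not the path's end: its energy stands 15.3 kcal/mol above the minimum at the product end of the path. For the whole step, the calculation gives a reaction energy of -49.1 kcal/mol at B3LYP-D3(BJ)/def2-SVP in the gas phase, in electronic energy, between the minima at the two ends of the path.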